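Groups at the reacting atoms first, read off the drawing: `CC[C:4](=[O:8])/[C:1](c1ccncc1)=[C:9](/C)[O:3][SiH3:7]>>CC/[C:4]([O:8][SiH3:7])=[C:1](\c1ccncc1)[C:9](C)=[O:3]`. As drawn, from left to right, this step is a 1,5-shift of a silyl group between the two oxygens of a silyl enol ether of a 1,3-dicarbonyl compound. C1, the middle carbon of the chain, carries the pyridine ring through a ring carbon. That substituent is a six-membered ring with one nitrogen, and the nitrogen stands opposite the point of attachment. C4 carries an ethyl group and C9 carries a methyl group.

Now the reactant, atom by atom. C4 is a ketone carbon, with O8 double-bonded to it and bearing nothing else. C1 and C9 share the carbon-carbon double bond of the enol ether. O3 stands on C9 and links it to Si7, and Si7 carries three hydrogens besides O3. O3 and O8 are joined through the three carbons C9, C1 and C4, and the chain O3, C9, C1, C4, O8 holds all the carbon and oxygen atoms whose bonds are rewritten. The three hydrogens on Si7, the ethyl group, the methyl group and the pyridine ring stay untouched.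

Six bonds change between the two structures. In the product, O8-Si7 is the new bond and O3-Si7 is lost. C4-C1 rises to a double bond and O8-C4 drops to a single bond, so C4 now bears the ethyl group, the silylated O8 and the double bond to C1. C9-O3 rises to a double bond and C1-C9 drops to a single bond, so C9 is now the ketone carbon, still with its methyl group. C1 now has its double bond to C4 and still bears the pyridine ring.

Counted from the reactant at its lowest located minimum: electronic energies, gas phase, geometries from B3LYP-D3(BJ)/def2-SVP throughout. This step's barrier reads 5.7 kcal/mol at M06-2X/def2-TZVP and 5.1 kcal/mol at ωB97M-V/def2-TZVP, a move by -0.6 kcal/mol. Eight of ten of the 49 steps of its class computed alike show a move between -1.9 kcal/mol and -0.8 kcal/mol, with a median of -1.4 kcal/mol: this step lies over the upper end of that span. A next step of this class computed alike: its barrier at M06-2X/def2-TZVP plus the class's median, give or take 0.6 kcal/mol, is what to expect at ωB97M-V/def2-TZVP: it held in eight of ten or more of these steps. Held against this step: the sum, 4.3 kcal/mol, lies 0.8 kcal/mol from the barrier at ωB97M-V/def2-TZVP, 5.1 kcal/mol: outside the allowance.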